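`C/N=[CH:5]\[CH:8](C)[C:6](N)=[O:1]`

Look at the ring in which everything happens. At the saddle point the reacting atoms O1, C6, C8 and C5 form a ring of four atoms, and you can find each of them in the starting structure `C/N=[CH:5]\[CH:8](C)[C:6](N)=[O:1]`. C5 is the imine carbon, the one that carries the double bond to the nitrogen with the methyl group. C8 is its neighbour and carries a methyl group of its own. C6 is the amide carbon, bonded to C8, to the amino group and to O1.

What has to happen to reach `C/N=[CH:5]\[O:1]/[C:6](N)=[CH:8]/C`? Follow C5. In the reactant it is bonded to C8; in the product it is bonded to O1. So the imine carbon moves from one end of a three-atom chain to the other end. C5-C8 breaks. C5-O1 forms. And what about the two bonds inside the chain? C6-O1 drops to a single bond. C6-C8 rises to a double bond. That makes four bonds that change, two on each side of C6, and the whole step is `C/N=[CH:5]\[CH:8](C)[C:6](N)=[O:1]>>C/N=[CH:5]\[O:1]/[C:6](N)=[CH:8]/C`.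

Now you need a number, and a number needs a convention. Here it is: what follows is electronic energy at B3LYP-D3(BJ)/def2-SVP in the gas phase wherever nothing else is named, with each barrier counted from the minimum at the reactant end of the path. The saddle point and the minima on both sides were optimised at that level, and every other level is a single point on those structures.

How high is the climb at the geometry's own level? The calculation gives a barrier of 61.3 kcal/mol in electronic energy above the minimum at the reactant end of the path at B3LYP-D3(BJ)/def2-SVP in the gas phase. Where does the path end? It ends with a reaction energy of 24.0 kcal/mol in electronic energy between the minima at the two ends of the path at B3LYP-D3(BJ)/def2-SVP in the gas phase.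

A barrier you read anywhere is a barrier at some level. So ask: how does this one respond when the level changes and the structures stay as they are?

Start with the same functional and the same basis set, and take only the dispersion term away. The calculation then gives a barrier of 60.5 kcal/mol in electronic energy above the minimum at the reactant end of the path at B3LYP/def2-SVP//B3LYP-D3(BJ)/def2-SVP in the gas phase. As for the term itself, at B3LYP-D3(BJ)/def2-SVP, in electronic energy, the D3(BJ) dispersion term moves the barrier, counted from the minimum at the reactant end of the path, by 0.8 kcal/mol, which counts as about the same. The reaction energy comes out as a reaction energy of 22.9 kcal/mol in electronic energy between the minima at the two ends of the path at B3LYP/def2-SVP//B3LYP-D3(BJ)/def2-SVP in the gas phase.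

Next, change the functional and the basis set. The second functional yields a barrier of 65.0 kcal/mol in electronic energy above the minimum at the reactant end of the path at M06-2X/def2-TZVP//B3LYP-D3(BJ)/def2-SVP in the gas phase. Which way is that? Going from B3LYP-D3(BJ)/def2-SVP to M06-2X/def2-TZVP//B3LYP-D3(BJ)/def2-SVP, in electronic energy in the gas phase, raises the barrier, counted from the minimum at the reactant end of the path, by 3.7 kcal/mol. For the two ends of the path the same level gives a reaction energy of 22.5 kcal/mol in electronic energy between the minima at the two ends of the path at M06-2X/def2-TZVP//B3LYP-D3(BJ)/def2-SVP in the gas phase.

One functional is left, with that same basis set. It yields a barrier of 64.9 kcal/mol in electronic energy above the minimum at the reactant end of the path at ωB97M-V/def2-TZVP//B3LYP-D3(BJ)/def2-SVP in the gas phase. Beside it stands a reaction energy of 25.0 kcal/mol in electronic energy between the minima at the two ends of the path at ωB97M-V/def2-TZVP//B3LYP-D3(BJ)/def2-SVP in the gas phase. And the shift against the geometry's own level? Going from B3LYP-D3(BJ)/def2-SVP to ωB97M-V/def2-TZVP//B3LYP-D3(BJ)/def2-SVP, in electronic energy in the gas phase, raises the barrier, counted from the minimum at the reactant end of the path, by 3.6 kcal/mol.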